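`c1cc([C:8]#[N+:6][N-:10][C:9]2=[C:2]([CH3:7])CCC2)ccn1`

Which bonds change in this step, and what does its barrier tell me about a further step of its kind?

Start with what sits around the reacting atoms. C8 carries a pyridine ring, joined through the ring carbon opposite the ring nitrogen, and it holds no hydrogen in the reactant. A triple bond joins C8 to N6. N6 bears the formal positive charge and its neighbour N10 the formal negative charge. N10 is bonded to C9, a member of a five-membered carbon ring. C9 is double-bonded to C2 in that ring, and C2 carries the methyl group C7, which holds H7. The reaction as drawn is `c1cc([C:8]#[N+:6][N-:10][C:9]2=[C:2]([CH3:7])CCC2)ccn1>>c1cc(/[CH:8]=[N:6]/[N:10]=[C:9]2/CCC[C:2]2=[CH2:7])ccn1`.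

As drawn, from left to right, this step is a [1,6] shift of hydrogen from a methyl group, cis to the dipole on the far carbon of the vinyl group, to the nitrile carbon of an N-vinyl nitrile imine, giving an azine. This shift is one of two rival steps of this nitrile imine, and this calculation does not show it to beat the other, ring closure to a 4H-pyrazole.

Now take the bonds one at a time. H7 passes from C7 to C8: H7-C7 breaks and H7-C8 forms. C7-C2 rises to a double bond, and C7, a methyl carbon in the reactant, is a methylene end on C2 in the product, outside the ring. C2-C9 drops to a single bond. C9-N10 rises to a double bond. N6-C8, drawn triple in the reactant, is drawn double in the product, where C8 carries the former H7 and the pyridine ring. The formal charges on N6 and N10 are absent from the product.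

Barriers are heights above the reactant at its lowest located minimum; one level serves throughout, B3LYP-D3(BJ)/def2-SVP, and the energies are electronic; every structure stays as optimised in the gas phase; a solvent model changes the energy alone. This step has a barrier of 26.3 kcal/mol in the gas phase and one of 26.0 kcal/mol in a conductor-like polarizable continuum model of toluene: a change of -0.3 kcal/mol. With 99 steps of this class counted, the barrier shifts by a median of -0.3 kcal/mol, in eight of ten steps by -0.5 kcal/mol to -0.1 kcal/mol; this step belongs to those counted and lies within that span. With a further step of the class in view, take 0.3 kcal/mol off its barrier in the gas phase to estimate the one in the conductor-like model of toluene; that estimate has a margin of 0.2 kcal/mol (so far does the span reach from its median); that margin is on the change of medium alone; the margin of this class is larger than half of its median shift (0.2 kcal/mol against 0.3 kcal/mol): in eight of ten counted steps the barrier shifts the same way, by -0.5 kcal/mol at one end and -0.1 kcal/mol at the other, so the class gives the direction and not the size. Put to this step, the rule gives 26.3 kcal/mol less 0.3 kcal/mol, or 26.0 kcal/mol: to the tenth the barrier computed in the conductor-like model of toluene; the barrier in the gas phase, left as it is, lies 0.3 kcal/mol from the value computed in the conductor-like model of toluene.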